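Anyone who makes these rings can read the first part straight off the drawing: `C/[N+:1]([CH2-:2])=[CH:9]/C.FC(F)(F)[CH:6]=[CH2:8]>>C[N:1]1[CH2:2][CH2:8][C@H:6](C(F)(F)F)[C@@H:9]1C`. The dipole `[CH2-:2]/[N+:1](C)=[CH:9]\C` carries a methyl group on N1 and another on C9, and C2 is a bare methylene end. The alkene `[CH2:8]=[CH:6]C(F)(F)F` has the trifluoromethyl group on C6, and the alkene it is compared with, `[CH2:8]=[CH:6]OC`, has the methoxy group on that same carbon. C8 is a plain methylene end in both. Two bonds form, C9-C6 and C2-C8, and a five-membered ring closes. The one group that changes sits right on C6, an atom that gains a bond.

The forecaster reasoned that the dipole would act as the nucleophilic partner and would want an alkene with a low empty orbital. It expected the methoxy group to push that empty orbital up and make the alkene a sluggish partner. The forecaster thought the trifluoromethyl group would pull density out of the double bond and bring the empty orbital close to the filled orbital of the dipole. It expected the methoxy member to have the higher barrier and the trifluoromethyl member the lower one, and it also guessed the size of the gap.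

What follows is electronic energy at ωB97M-V/def2-TZVP on geometries from B3LYP-D3(BJ)/def2-SVP in the gas phase, with each barrier counted from the separated molecules, wherever nothing else is named. On the order of the two members, the blind forecast that the trifluoromethyl member would have the lower barrier holds: the barrier in electronic energy above the separated molecules at ωB97M-V/def2-TZVP//B3LYP-D3(BJ)/def2-SVP in the gas phase for the methoxy member, 5.4 kcal/mol, is higher than that for the trifluoromethyl member, -3.5 kcal/mol. The blind forecast of 4.0 kcal/mol for the gap by which the trifluoromethyl member would lie below the other, both barriers taken in electronic energy above the separated molecules at ωB97M-V/def2-TZVP//B3LYP-D3(BJ)/def2-SVP in the gas phase, came out 4.9 kcal/mol too small. In the calculation, the barrier in electronic energy above the separated molecules at ωB97M-V/def2-TZVP//B3LYP-D3(BJ)/def2-SVP in the gas phase of the methoxy member lies 8.9 kcal/mol above that of the trifluoromethyl member.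

Now to the two transition states. By bond order is meant the Wiberg bond order in the IAO basis, at B3LYP-D3(BJ)/def2-SVP. The group stands on C6. The bond to ask about next is C9-C6. The share of its change in bond order that C9-C6 has made at the transition state of the trifluoromethyl member, 14%, is smaller than that at the transition state of the methoxy member, 24%. The other new bond is C2-C8, between the two methylene ends. The share of its change in bond order that C2-C8 has made at the transition state of the methoxy member, 30%, is larger than that at the transition state of the trifluoromethyl member, 20%. For the ring as a whole, the mean share of their change in bond order that the two forming bonds have made at the transition state of the methoxy member, 27%, is larger than that at the transition state of the trifluoromethyl member, 17%. The transition state is early in both members. As for how evenly the two bonds are made, the synchronicity at the transition state of the trifluoromethyl member, 0.85, and that at the transition state of the methoxy member, 0.90, are about the same.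

The step ends at the rings `C[C@H]1[C@@H](C(F)(F)F)CCN1C` and `CO[C@H]1CCN(C)[C@H]1C`. Over the whole step, the reaction energy in electronic energy between the separate, relaxed molecules of the two sides at ωB97M-V/def2-TZVP//B3LYP-D3(BJ)/def2-SVP in the gas phase for the trifluoromethyl member, -73.0 kcal/mol, is lower than that for the methoxy member, -67.2 kcal/mol. For the method behind the geometries, the barrier in electronic energy above the separated molecules at B3LYP-D3(BJ)/def2-SVP in the gas phase for the methoxy member, 1.5 kcal/mol, is higher than that for the trifluoromethyl member, -7.7 kcal/mol.

Does the share of change in C2-C8 go along with the barrier here?

In this pair the lower barrier in electronic energy above the separated molecules at ωB97M-V/def2-TZVP//B3LYP-D3(BJ)/def2-SVP in the gas phase goes with the smaller share of its change in bond order that C2-C8 has made at the transition state.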